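`C[C@H:5](CO[CH:6]=[O:8])[OH:2]`

Which bonds have to be made and broken among C5, O2, H2, H5, C6 and O8 in `C[C@H:5](CO[CH:6]=[O:8])[OH:2]>>C[C:5](CO[CH2:6][OH:8])=[O:2]`? The steps of one class all share one pattern of changing bonds between the same elements; in this step a carbon-hydrogen bond forms, a hydrogen-oxygen bond forms, a carbon-hydrogen bond breaks, a hydrogen-oxygen bond breaks, a carbon-oxygen single bond becomes a double bond and a carbon-oxygen double bond becomes a single bond; the members are steps that start from one molecule, taken from two public data sets and computed anew. Membership goes by the changing bonds and by which of them share an atom, not by what else the molecule bears; the largest member has 10 non-hydrogen atoms.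

What does the reactant carry at these atoms? It is a three-carbon chain with a formate ester on its end oxygen and a free secondary alcohol on the neighbouring carbon. C5 is the alcohol carbon: it bears a methyl group, the methylene group that leads to the ester oxygen, H5 and O2, and O2 bears H2. C6 is the formyl carbon: it bears its own hydrogen, the ester oxygen and a double bond to O8.

Which bonds are lost? C5-H5 breaks and O2-H2 breaks, both at the alcohol end.

Which bonds are new? C6-H5 forms and O8-H2 forms, both at the formyl end. In the same step C5-O2 rises to a double bond and C6-O8 drops to a single bond.

What do the reacting atoms make at the saddle point? They form a ring of six atoms: C5, H5, C6, O8, H2 and O2.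

What stands in the product, `C[C:5](=[O:2])CO[CH2:6][OH:8]`? C5 is now a ketone carbon between its methyl and methylene groups. C6 bears the former H5 and its original hydrogen, the ether oxygen, and O8, which carries the former H2.

Both barriers count from the minimum at the reactant end of the path, at B3LYP-D3(BJ)/def2-SVP, with geometries and harmonic frequencies of that level, as an ideal gas at 298.15 K and 1 atm; in this class one molecule passes through the saddle point. A Gibbs free energy of activation adds to the electronic barrier the changes in zero-point energy, thermal enthalpy and, times minus the temperature, entropy. The electronic barrier of this step, 52.7 kcal/mol, becomes 48.3 kcal/mol in free energy: the correction amounts to -4.4 kcal/mol. Counted over 76 of the class's steps, the correction has a median of -3.2 kcal/mol; the middle four fifths reach from -4.3 kcal/mol to -2.5 kcal/mol; the step told here lies under that range. On a further step of the class take 3.2 kcal/mol off the electronic barrier and keep a margin of 1.1 kcal/mol: that held in at least four of five counted steps. Here: 52.7 kcal/mol less 3.2 kcal/mol leaves 49.5 kcal/mol, against 48.3 kcal/mol computed: 1.2 kcal/mol apart, outside the margin.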